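`O=c1n[c:7]([C:4]([N:2]2[CH2:1]CC(Cc3ccccc3)C[CH2:5]2)=[O:3])[nH:6]c2ccc(O)cc12`

Two fused six-membered rings form the core of this molecule: a benzene ring bearing a hydroxyl group, fused to a ring that holds two nitrogens and a ring carbonyl. C7 is the carbon between those two nitrogens, and one of them, next to C7, carries H6. From C7 an amide carbonyl, C4 with its oxygen O3, reaches out to N2, the nitrogen of a piperidine ring, and the carbon at the far end of that piperidine holds a benzyl group. Here is the drawing: `O=c1n[c:7]([C:4]([N:2]2[CH2:1]CC(Cc3ccccc3)C[CH2:5]2)=[O:3])[nH:6]c2ccc(O)cc12`

The part to watch is C4-N2, the link between the fused core and the piperidine. The motion is a rotation around the bond from carbon to nitrogen in a tertiary amide. The side of O3 is held by C1 at the outset and by C5 at the finish. The drawing makes C1 and C5 equivalent: the two ends differ only in how the rest is folded. The origin of the energies and structures is the neural network potential OrbMol v2.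

The forecaster worked from the drawing and the motion alone. The electron-poor ring on C7 seemed to make C4 hungrier for the lone pair of N2, which pointed to a higher barrier than in an ordinary aromatic amide. Against this, the bulky piperidine crowded the fused ring and left the starting amide a little strained, and that strain would ease once the piperidine turned perpendicular. The forecaster also pictured a weak contact between H6 and O3, and thought that at the saddle either this contact would persist or a pyramidal N2 would aim its lone pair at H6, with some stabilisation in both cases. With the benzyl group far from the amide, the start and end energies were taken as almost equal. The gas phase offered nothing to steady the polar flat form, and this counted toward a lower barrier. Finally, the forecaster reasoned that resonance would be lost at the saddle as N2 pyramidalised, stretching the axis.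

Now for the calculation, followed from the outset through the top to the finish. The measure is gas-phase electronic energy, from the starting form. The turning amide passes over a saddle point 22.2 kcal/mol above the start. A single initial conformer stands behind the barrier. The guess for the barrier, 14.5 kcal/mol, was 7.7 kcal/mol too low. The end lies at -0.1 kcal/mol against the start, which counts as level.

Start the geometry with the moving bond. At the top C4-N2 is 1.44 Å; it is 1.34 Å at the outset and 1.34 Å at the finish. The guess of 1.44 Å for the axis at the transition state met the computed value. Then look at the atoms at either end of it. At the top the sum of the three bond angles at N2 comes to about 335°; it is 360° at the outset and 360° at the finish. C4-O3 is 1.23 Å at the outset, 1.20 Å at the top and 1.23 Å at the finish. Just one of the two paths over the top was calculated. Take the piperidine carbons beside N2 next, and keep an eye on the carbonyl oxygen as they go by. At the top C1 and C5 straddle the carbonyl plane and lean toward O3. The torsion angle O3-C4-N2-C5 moves from about -170° at the outset to 64° at the top and to about -10° at the finish. The torsion angle O3-C4-N2-C1 reads -63° at the top, against about 10° at the outset and about 170° at the finish. On the fused core, follow H6, which sits within reach of the amide. The contact H6···O3 comes to 3.7 Å at the top, against 2.1 Å at the outset and 2.1 Å at the finish. At the top the contact H6···N2 measures 2.1 Å; it is 3.7 Å at the outset and 3.7 Å at the finish. One other bond deserves a look. C4-C7 turns as well on the way. C4-C7 is 1.53 Å at all three points. A last word on where these figures come from. The potential approximates ωB97M-V/def2-TZVPD.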